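`C[C:6]#[N+:5][CH2-:8].C[N:7](C)/[CH:9]=[CH:1]/C=O`

Student: When someone quotes "the barrier" for this cycloaddition, which number do they mean?

Tutor: Start with the bonds. C6-C9 forms and C8-C1 forms, and these two new bonds join `C[C:6]#[N+:5][CH2-:8]` to `C[N:7](C)/[CH:9]=[CH:1]/C=O`. C9-C1, drawn double in the enal, drops to a single bond, and C6-N5, drawn triple in the nitrile ylide, drops to a double bond. The product `C[C:6]1=[N:5][CH2:8][C@@H:1](C=O)[C@@H:9]1[N:7](C)C` holds a five-membered ring, with the dimethylamino group on C9 and the aldehyde group on C1. There is one saddle point, in which the aldehyde's carbonyl group is s-cis to the reacting C9-C1 double bond. How high does it lie, and how does the answer depend on what is being counted?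

An energy needs a convention. Here it is: what follows is electronic energy at ωB97M-V/def2-TZVP on geometries from B3LYP-D3(BJ)/def2-SVP in the gas phase wherever nothing else is named, with each barrier counted from the separated molecules. For the bare climb the calculation finds a barrier of 4.9 kcal/mol in electronic energy above the separated molecules at ωB97M-V/def2-TZVP//B3LYP-D3(BJ)/def2-SVP in the gas phase.

Now change the kind of energy, going from each kind to the next. With the vibrational ground state included, the same saddle point has a barrier of 5.9 kcal/mol in electronic energy with zero-point energy above the separated molecules at ωB97M-V/def2-TZVP//B3LYP-D3(BJ)/def2-SVP in the gas phase. The enthalpy of activation is the difference in heat content between the saddle point and its starting point, that is, the electronic energy with the zero-point and thermal terms added on each side. Here it comes out as a barrier of 5.3 kcal/mol in enthalpy above the separated molecules at ωB97M-V/def2-TZVP//B3LYP-D3(BJ)/def2-SVP in the gas phase. The corrections come from the frequencies, and going from electronic energy to enthalpy at B3LYP-D3(BJ)/def2-SVP in the gas phase moves the barrier, counted from the separated molecules, by 0.4 kcal/mol, which counts as about the same.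

What does free energy do? In the computed corrections, going from electronic energy to free energy (harmonic, 1 atm) at B3LYP-D3(BJ)/def2-SVP in the gas phase raises the barrier, counted from the separated molecules, by 13.8 kcal/mol. The result is a barrier of 18.7 kcal/mol in free energy (harmonic, 1 atm) above the separated molecules at ωB97M-V/def2-TZVP//B3LYP-D3(BJ)/def2-SVP in the gas phase. Treating the low modes differently, one obtains a barrier of 19.2 kcal/mol in free energy (low modes after Grimme, 1 atm) above the separated molecules at ωB97M-V/def2-TZVP//B3LYP-D3(BJ)/def2-SVP in the gas phase. Changing the standard state while keeping the harmonic treatment yields a barrier of 16.8 kcal/mol in free energy (harmonic, 1 M) above the separated molecules at ωB97M-V/def2-TZVP//B3LYP-D3(BJ)/def2-SVP in the gas phase. With both changes made, the value is a barrier of 17.3 kcal/mol in free energy (low modes after Grimme, 1 M) above the separated molecules at ωB97M-V/def2-TZVP//B3LYP-D3(BJ)/def2-SVP in the gas phase.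

Next, keep the geometries and return to electronic energy, but change the level. Side by side, on the geometries optimised at B3LYP-D3(BJ)/def2-SVP, the saddle point's and those of the minima on both sides, the barrier in electronic energy above the separated molecules in the gas phase comes to 3.6 kcal/mol at B3LYP-D3(BJ)/def2-SVP, 2.4 kcal/mol at PBE0-D3(BJ)/def2-SVP, 5.1 kcal/mol at ωB97X-D/6-311+G(d,p), 6.5 kcal/mol at ωB97X-D/def2-TZVP and 4.9 kcal/mol at ωB97M-V/def2-TZVP. Each can be set against the level that produced the geometries. To begin, in electronic energy in the gas phase, the change from B3LYP-D3(BJ)/def2-SVP to PBE0-D3(BJ)/def2-SVP//B3LYP-D3(BJ)/def2-SVP lowers the barrier, counted from the separated molecules, by 1.2 kcal/mol. Then, in electronic energy in the gas phase, the change from B3LYP-D3(BJ)/def2-SVP to ωB97X-D/6-311+G(d,p)//B3LYP-D3(BJ)/def2-SVP raises the barrier, counted from the separated molecules, by 1.5 kcal/mol. Finally, in electronic energy in the gas phase, the change from B3LYP-D3(BJ)/def2-SVP to ωB97X-D/def2-TZVP//B3LYP-D3(BJ)/def2-SVP raises the barrier, counted from the separated molecules, by 3.0 kcal/mol.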